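Which bonds change in the step `C[O:8][C@H:1](N)[O:4][C:5]#N>>N[CH:1]=[O:4].C[O:8][C:5]#N`, and what is its barrier in two kinds of calculation? O8-C5 has to form, and O4-C5 and C1-O8 have to break. By its class are meant the steps of two public data sets, computed anew, that share its pattern of bonds formed, broken and changed in order between the same elements.

The reactant `C[O:8][C@H:1](N)[O:4][C:5]#N` is a single open-chain molecule with no ring and no formal charge as drawn. Its carbon C1 is a stereocentre with four different substituents: a hydrogen, an amino group, the oxygen O8 and the oxygen O4. O8 carries a methyl group, and that methyl group stays on O8 in this step. O4 has no substituent beyond C1 and C5. C5 is the carbon of a cyano group, and its triple bond to nitrogen stands on both sides of the equation. The amino group and the hydrogen stay on C1. Read along the backbone, the reacting atoms make a chain in the order O8, C1, O4, C5. The new bond O8-C5 joins the two ends of that chain, the bonds that break are its two outer links, and the link in the middle is C1-O4. The saddle point has these reacting atoms in a ring of four atoms. One molecule gives two, and every atom of the reactant is found in them, with each hydrogen on its original atom. The products are formamide `N[CH:1]=[O:4]` and methyl cyanate `C[O:8][C:5]#N`. C1-O4 rises to a double bond. C1 now bears O4, the amino group and the hydrogen, and it is a stereocentre no longer. O8 now bears the methyl group and C5.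

Geometries from B3LYP-D3(BJ)/def2-SVP; on them electronic energies in the gas phase, barriers from the minimum at the reactant end of the path. The barrier of this step: 52.5 kcal/mol at B3LYP/def2-SVP; 52.3 kcal/mol at B3LYP-D3(BJ)/def2-SVP; the move, -0.2 kcal/mol. That move has a median of -0.7 kcal/mol in its class (112 steps computed alike) and runs from -1.5 kcal/mol to -0.1 kcal/mol in eight of ten: this step lies inside that span. For a next step of this class computed alike: add the class's median to the barrier at B3LYP/def2-SVP and allow for 0.8 kcal/mol: in eight of ten or more of these steps the sum lay that near the barrier at B3LYP-D3(BJ)/def2-SVP. This step's own sum, 51.8 kcal/mol, misses its barrier at B3LYP-D3(BJ)/def2-SVP by 0.5 kcal/mol: within the allowance; taken as it is, the barrier at B3LYP/def2-SVP misses that at B3LYP-D3(BJ)/def2-SVP by 0.2 kcal/mol; this step is one of the 112 steps counted.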